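What sits on the reacting atoms? In the azide `FC(F)(F)c1ccc([N:6]=[N+:5]=[N-:7])cc1` N6 carries the aryl ring, whose far end bears the trifluoromethyl group; N5 is the central nitrogen and N7 the free terminus. In the alkene `COC(=O)O[CH:1]=[CH2:4]` C1 carries the oxygen of the methyl carbonate group, and C4 is a bare methylene end.

Which bonds must change? N6-C4 forms and N7-C1 forms in the same step, and C4-C1 and N6-N5 each drop to a single bond. The product `COC(=O)O[C@H]1CN(c2ccc(C(F)(F)F)cc2)N=N1` holds a ring of five atoms, and the reacting atoms form a ring of five atoms at the saddle point as well.

How high would one put the climb from the structures alone? The forecaster reasoned that the trifluoromethyl group pulls electron density out of the azide and should ease its meeting with the oxygen-bearing alkene. It thought the carbonate oxygen only a mild help, so the barrier should stay that of a cycloaddition that wants heating. For the reaction energy the forecaster argued that two pi bonds are traded for two sigma bonds, and it expected a clear release of energy, trimmed by the conjugation that the aryl azide gives up.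

Which convention do the energies use? Here what follows is electronic energy at ωB97M-V/def2-TZVP on geometries from B3LYP-D3(BJ)/def2-SVP in the gas phase wherever nothing else is named, with each barrier counted from the separated molecules. The saddle point then stands at a barrier of 21.3 kcal/mol in electronic energy above the separated molecules at ωB97M-V/def2-TZVP//B3LYP-D3(BJ)/def2-SVP in the gas phase. On this height, the blind forecast of 23.0 kcal/mol for the barrier in electronic energy above the separated molecules at ωB97M-V/def2-TZVP//B3LYP-D3(BJ)/def2-SVP in the gas phase came out 1.7 kcal/mol too high, which counts as a hit. Across the whole step the calculation finds a reaction energy of -31.1 kcal/mol in electronic energy between the separate, relaxed molecules of the two sides at ωB97M-V/def2-TZVP//B3LYP-D3(BJ)/def2-SVP in the gas phase. The blind forecast of -26.0 kcal/mol for the reaction energy in electronic energy between the separate, relaxed molecules of the two sides at ωB97M-V/def2-TZVP//B3LYP-D3(BJ)/def2-SVP in the gas phase came out 5.1 kcal/mol too high.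

What does the kind of energy do to the same saddle point? With the vibrations' ground level included, going from electronic energy to electronic energy with zero-point energy at B3LYP-D3(BJ)/def2-SVP in the gas phase raises the barrier, counted from the separated molecules, by 1.1 kcal/mol. One kind further, going from electronic energy to enthalpy at B3LYP-D3(BJ)/def2-SVP in the gas phase moves the barrier, counted from the separated molecules, by 0.5 kcal/mol, which counts as about the same. The free energy comes next: going from electronic energy to free energy (harmonic, 1 atm) at B3LYP-D3(BJ)/def2-SVP in the gas phase raises the barrier, counted from the separated molecules, by 14.4 kcal/mol. Treating the soft vibrations separately leaves a barrier of 37.0 kcal/mol in free energy (low modes after Grimme, 1 atm) above the separated molecules at ωB97M-V/def2-TZVP//B3LYP-D3(BJ)/def2-SVP in the gas phase.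

A free energy for a dissolved species is referred to a concentration of one mole per litre, where a gas is referred to a pressure of one atmosphere. On that footing the result is a barrier of 35.1 kcal/mol in free energy (low modes after Grimme, 1 M) above the separated molecules at ωB97M-V/def2-TZVP//B3LYP-D3(BJ)/def2-SVP in the gas phase.

What do other levels make of the same geometries? On the geometries optimised at B3LYP-D3(BJ)/def2-SVP, the saddle point's and those of the minima on both sides, the barrier in electronic energy above the separated molecules in the gas phase comes to 15.0 kcal/mol at B3LYP-D3(BJ)/def2-SVP, 23.5 kcal/mol at M06-2X/def2-TZVP, 15.2 kcal/mol at PBE0-D3(BJ)/def2-SVP and 21.3 kcal/mol at ωB97M-V/def2-TZVP. Against the geometry's own level, going from B3LYP-D3(BJ)/def2-SVP to M06-2X/def2-TZVP//B3LYP-D3(BJ)/def2-SVP, in electronic energy in the gas phase, raises the barrier, counted from the separated molecules, by 8.5 kcal/mol, whereas going from B3LYP-D3(BJ)/def2-SVP to PBE0-D3(BJ)/def2-SVP//B3LYP-D3(BJ)/def2-SVP, in electronic energy in the gas phase, moves the barrier, counted from the separated molecules, by 0.2 kcal/mol, which counts as about the same.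

What does a surrounding medium change? For acetonitrile, going from the gas phase to a conductor-like polarizable continuum model of acetonitrile at B3LYP-D3(BJ)/def2-SVP, in electronic energy, raises the barrier, counted from the separated molecules, by 1.3 kcal/mol, and going from the gas phase to the SMD (solvation model based on density) continuum model of acetonitrile at B3LYP-D3(BJ)/def2-SVP, in electronic energy, moves the barrier, counted from the separated molecules, by 0.7 kcal/mol, which counts as about the same. For toluene, going from the gas phase to the SMD (solvation model based on density) continuum model of toluene at B3LYP-D3(BJ)/def2-SVP, in electronic energy, moves the barrier, counted from the separated molecules, by 0.8 kcal/mol, which counts as about the same.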